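Let us put the step up on the board and look at it slowly: `O=[S@@:2](c1ccc(F)cc1)[O:3][CH2:9][CH:8]=[CH2:5]>>O=[S@:2](c1ccc(F)cc1)([CH2:5][CH:8]=[CH2:9])=[O:3]`. The forecaster thought of one cyclic array of S2, O3, C9, C8 and C5 on seeing these structures. As drawn, from left to right, this step is a [2,3] rearrangement of an allyl sulfinate to an allyl sulfone.

Before we follow that thought, let us read the drawing together. On the left, S2 carries the aryl ring, a doubly bonded oxygen and O3. O3 carries the allyl chain through C9, and C5 is the terminal carbon of the double bond to C8. On the right, S2 carries C5 and two doubly bonded oxygens, one of them O3. So C5-S2 forms and C9-O3 breaks, while C5-C8 drops to a single bond, C8-C9 rises to a double bond and O3-S2 rises to a double bond.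

Now we go back to the forecaster's line of thought. The forecaster pictured the sulfur lone pair reaching across that array to C5. The forecaster reasoned that the climb should come from strong sulfur-oxygen and carbon-oxygen bonds. It reasoned that a long forming bond to sulfur should add to the cost. The forecaster estimated a free energy barrier from those costs. C5-S2 should stay stretched against a normal carbon-sulfur bond at the saddle point. C9-O3 should be stretched as well. The forecaster judged that the sulfone should lie clearly below the sulfinate ester. That release of energy should pull the transition state toward the reactant side. The need to bring C5 close to sulfur should keep it from being truly early. The forecaster concluded that the transition state should be balanced between reactant and product, and that the right word for it would be central.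

Now we turn to the calculation, and we start at the saddle point. The search ends on a structure with a single imaginary frequency of 332i cm-1, and the path runs in one stage. Let us walk round the array from there. The sulfur end finishes with C5-S2 at 1.84 Å at the product end of the path, and the saddle point has C5-S2 at 2.52 Å at the transition state. The forecast of 2.40 Å for C5-S2 is 0.12 Å shorter than the calculated value and counts as a hit. The oxygen end starts with C9-O3 at 1.43 Å at the reactant end of the path, and the saddle point has C9-O3 at 2.05 Å at the transition state. The forecast of 2.00 Å for C9-O3 is 0.05 Å shorter than the calculated value and counts as a hit.

Lengths alone leave open how far each bond has travelled, so we fix our terms for that question. Here, by bond order is meant the Wiberg bond order in the IAO basis, by charge the IAO charge, at B3LYP-D3(BJ)/def2-SVP. The saddle point shows a C5-S2 bond order of 0.23 at the transition state and a C9-O3 bond order of 0.37. Beside them stand a C8-C9 bond order of 1.42, a C5-C8 bond order of 1.51 and an O3-S2 bond order of 1.00. Let us write the progress of the two main bonds next to each other on the board. C5-S2 stands at 31% of its change in bond order, and C9-O3 stands at 61% of its change in bond order. On average the two forming and breaking bonds stand at 46% of their change in bond order, with a synchronicity of 0.68 at the transition state. The blind forecast that the transition state would be central holds: this is a central transition state.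

Comparing the two bonds directly, at the transition state, C9-O3 is further along than C5-S2. Along the whole route, along the path C9-O3 changes before C5-S2. Looking at the motion over the saddle itself, of the stretching of the two forming and breaking bonds in the imaginary mode, C9-O3 makes up 84%. The charges on the two atoms of the sulfur-oxygen link come next, each read at both points. O3 carries a charge of -0.57 e on O3 at the reactant end of the path and then a charge of -0.74 e on O3 at the transition state. S2 carries a charge of 1.24 e on S2 at the reactant end of the path and then a charge of 1.45 e on S2 at the transition state.

That leaves the energies, which we have kept for the end of the board. For these, what follows is free energy (low modes after Grimme, 1 M) at ωB97M-V/def2-TZVP on geometries from B3LYP-D3(BJ)/def2-SVP in the gas phase wherever nothing else is named, with each barrier counted from the minimum at the reactant end of the path. Across the whole step the calculation gives a reaction energy in free energy (low modes after Grimme, 1 M) between the minima at the two ends of the path at ωB97M-V/def2-TZVP//B3LYP-D3(BJ)/def2-SVP in the gas phase that comes to -11.4 kcal/mol. Turning to the surroundings of the molecule, going from the gas phase to a conductor-like polarizable continuum model of acetonitrile at B3LYP-D3(BJ)/def2-SVP, in electronic energy, lowers the barrier, counted from the reactant at its lowest located minimum, by 2.9 kcal/mol. For the second continuum, going from the gas phase to a conductor-like polarizable continuum model of toluene at B3LYP-D3(BJ)/def2-SVP, in electronic energy, lowers the barrier, counted from the reactant at its lowest located minimum, by 1.6 kcal/mol. For the climb itself, with the saddle point and the minima on both sides kept as optimised at B3LYP-D3(BJ)/def2-SVP, the barrier in free energy (low modes after Grimme, 1 M) above the minimum at the reactant end of the path in the gas phase comes to 33.7 kcal/mol at B3LYP-D3(BJ)/def2-SVP, 40.2 kcal/mol at M06-2X/6-31G(d), 36.2 kcal/mol at M06-2X/def2-TZVP, 37.9 kcal/mol at ωB97X-D/6-311+G(d,p) and 35.1 kcal/mol at ωB97M-V/def2-TZVP. The blind forecast of 27.0 kcal/mol for the barrier in free energy (low modes after Grimme, 1 M) above the minimum at the reactant end of the path at ωB97M-V/def2-TZVP//B3LYP-D3(BJ)/def2-SVP in the gas phase lies 8.1 kcal/mol under the calculated value.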